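`CC(C)(C)[C:4](=[O:7])[CH-:5][N+:8]#[C:9]C(F)F`

At the transition state of this step, how far apart do O7 and C9 stand? The structures come first: `CC(C)(C)[C:4](=[O:7])[CH-:5][N+:8]#[C:9]C(F)F>>CC(C)(C)[c:4]1[o:7][c:9](C(F)F)[n:8][cH:5]1`. As drawn, from left to right, this step is a ring closure of a C-acyl nitrile ylide to an oxazole. On the left an open chain runs from the carbonyl carbon C4, which bears the tert-butyl group and the oxygen O7, through C5, a CH carbon with a formal negative charge, to N8, which has a formal positive charge and a triple bond to C9. C9 carries the difluoromethyl group. On the right, C4, O7, C9, N8 and C5 make up a five-membered ring. One bond forms as drawn, C9-O7, and none breaks. The drawing also redistributes bond order around the ring: C4-O7 drops to a single bond, C5-C4 rises to a double bond, and C9-N8 is triple on the left and a ring bond on the right. Three matters stay open. How much of the new bond exists at the saddle point? Have the order changes around the ring begun there? Does charge move on O7 and C9 along the way?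

The optimised saddle point has a single imaginary frequency of 153i cm-1. Its forming bond appears as C9-O7 measuring 2.42 Å at the transition state, and the closed ring has C9-O7 measuring 1.36 Å at the product end of the path. For the next questions, the charges are IAO charges and the bond orders are of Wiberg's kind, in the IAO basis, at B3LYP-D3(BJ)/def2-SVP. How much of the new bond is present? C9-O7 has covered 12% of the way to its product bond order at the transition state. The optimised structure has C9-O7 with a bond order of 0.19. Around the ring, the same structure has C5-C4 with a bond order of 1.14, C9-N8 with a bond order of 2.08 and C4-O7 with a bond order of 1.67. The oxygen carries -0.44 e on O7 at the reactant end of the path, then -0.45 e on O7 at the transition state. Its carbon partner carries 0.00 e on C9 at the reactant end of the path, then 0.07 e on C9 at the transition state. As to its place on the path, this is an early transition state.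

How high is the pass, and where does the step end? The setting, unless another is named: electronic energy, ωB97M-V/def2-TZVP//B3LYP-D3(BJ)/def2-SVP, the gas phase, with a barrier measured from the reactant at its lowest located minimum. The calculation gives a barrier of 2.4 kcal/mol above the reactant at its lowest located minimum, in electronic energy at ωB97M-V/def2-TZVP//B3LYP-D3(BJ)/def2-SVP in the gas phase. The step ends with a -51.2 kcal/mol reaction energy between the reactant and the product, each at its lowest located minimum, in electronic energy at ωB97M-V/def2-TZVP//B3LYP-D3(BJ)/def2-SVP in the gas phase.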